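`CN(C)C(n1cc(c2c1cccc2C(OC)=O)[C:6]([C@H:8]1[CH2:5][CH2:7][C@@H:3]([CH2:1]n2c(nc3c2ccnc3)C)[CH2:4][CH2:2]1)=O)=O`

I begin with what hangs on the ring. C6 is a ketone carbon on C8. It joins an indole at the carbon beside the ring fusion. The indole carries a methyl ester on its benzene ring, on the carbon nearest the ketone. Its nitrogen carries a dimethylcarbamoyl group. C1 is a methylene on C3. It leads to a nitrogen of a fused imidazole and pyridine system, and the imidazole bears a methyl group.

`CN(C)C(n1cc(c2c1cccc2C(OC)=O)[C:6]([C@H:8]1[CH2:5][CH2:7][C@@H:3]([CH2:1]n2c(nc3c2ccnc3)C)[CH2:4][CH2:2]1)=O)=O`

I read the moving part as the saturated ring C8-C2-C4-C3-C7-C5. What happens here is a cyclohexane ring passing out of its chair. C6 and C1 sit on the same face of that ring. The chair is the one in which C6 on C8 is axial and C1 on C3 is equatorial. Whether this chair is the lower of the two was not computed. I now note where my numbers come from. The source of both geometries and energies is OrbMol v2, a neural network potential.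

The forecaster started from plain cyclohexane and took its barrier and twist-boat energy as the baseline. The axial carbonyl on C8 was judged to suffer gauche contacts with ring hydrogens, a penalty kept small by its flat attachment but still real in the chair. Leaving the chair was thought to relieve part of that strain, which pointed to a slightly lower barrier and end energy. In the twist-boat, the forecaster reasoned, C6 and C1 could both sit roughly pseudo-equatorial with no new severe contact. The indole ketone, flanked by the ester, was taken as largely passive, turning only a little. The arm on C1 seemed remote, and any attraction between the aromatic units was assumed small as the substituents pointed apart. The forecast was a barrier a little under the parent value and an end state somewhat below that of plain cyclohexane.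

Now I follow the ring itself. The ring starts as a chair and ends as a twist-boat. The total pucker of the ring moves from 0.56 Å through 0.57 Å at the top of the barrier to 0.78 Å. The potential was fitted to ωB97M-V with def2-TZVPD. I turn to the energies. The zero is the starting minimum, with gas-phase electronic energy. Leaving the chair, I meet a barrier of 9.7 kcal/mol. A single starting conformer lies behind the barrier. The end lies 6.8 kcal/mol above the start. The twist-boat has a barrier of 2.9 kcal/mol for the way back. I set the forecast against the result. The guess for the barrier, 9.8 kcal/mol, came out 0.1 kcal/mol too high. The guess for end minus start, 4.6 kcal/mol, was 2.2 kcal/mol too low. Last, I mark where my path stops. This is the first leg of a ring inversion; the way on to the other chair was not computed.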